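`CCC[C@@H:8](C)[C:5](=O)[N:1]=[N+:7]=[N-:4]`

Let's start with the bonds, class. C8-C5 breaks and N1-N7 breaks. C8-N1 forms. C5-N1 rises to a double bond, and N7-N4 rises to a triple bond.

Now read those changes off the drawing. You begin with `CCC[C@@H:8](C)[C:5](=O)[N:1]=[N+:7]=[N-:4]`. In this molecule C5 is bonded to the oxygen, to C8 and to N1, and the three nitrogens form an unbranched chain running from N1 through N7 to N4. N7 carries the formal positive charge and N4 the formal negative charge. What do you have at the end? You have `CCC[C@@H:8](C)[N:1]=[C:5]=O`, where N1 sits between C8 and C5, and you have `[N:7]#[N:4]`, a separate molecule built from N7 and N4. So the carbon C8, with its methyl group and its propyl chain, has moved from C5 onto N1, and the two outer nitrogens have left.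

One saddle point connects these two sides. How high is it? And when somebody quotes "the barrier", is that one number, or does it depend on how you calculate it? Before you can answer, you need to fix a convention. The level is ωB97M-V/def2-TZVP//B3LYP-D3(BJ)/def2-SVP in the gas phase and the energies are given in electronic energy, unless something else is named; a barrier is counted from the reactant at its lowest located minimum.

With that agreed, the step comes out at a 26.2 kcal/mol barrier in electronic energy above the reactant at its lowest located minimum at ωB97M-V/def2-TZVP//B3LYP-D3(BJ)/def2-SVP in the gas phase.

What happens if you keep the structures and change only the level? On the geometries optimised at B3LYP-D3(BJ)/def2-SVP, the saddle point's and those of the minima on both sides, the barrier in electronic energy above the reactant at its lowest located minimum in the gas phase comes to 34.1 kcal/mol at B3LYP-D3(BJ)/def2-SVP, 39.2 kcal/mol at PBE0-D3(BJ)/def2-SVP, 30.1 kcal/mol at ωB97X-D/6-311+G(d,p) and 26.2 kcal/mol at ωB97M-V/def2-TZVP.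

Now take the level of the geometries as your reference and compare the others with it, one at a time. Set against B3LYP-D3(BJ)/def2-SVP, PBE0-D3(BJ)/def2-SVP//B3LYP-D3(BJ)/def2-SVP raises the barrier, counted from the reactant at its lowest located minimum, by 5.1 kcal/mol, both in electronic energy in the gas phase. What about the next one? Set against B3LYP-D3(BJ)/def2-SVP, ωB97X-D/6-311+G(d,p)//B3LYP-D3(BJ)/def2-SVP lowers the barrier, counted from the reactant at its lowest located minimum, by 4.0 kcal/mol, both in electronic energy in the gas phase.

That leaves the medium. Take the pair for one solvent. Going from the gas phase to a conductor-like polarizable continuum model of acetonitrile at B3LYP-D3(BJ)/def2-SVP, in electronic energy, lowers the barrier, counted from the reactant at its lowest located minimum, by 1.4 kcal/mol. For the second model of that solvent, going from the gas phase to the SMD (solvation model based on density) continuum model of acetonitrile at B3LYP-D3(BJ)/def2-SVP, in electronic energy, moves the barrier, counted from the reactant at its lowest located minimum, by 0.8 kcal/mol, which counts as about the same. Now change the solvent and go through both models again. Going from the gas phase to a conductor-like polarizable continuum model of toluene at B3LYP-D3(BJ)/def2-SVP, in electronic energy, moves the barrier, counted from the reactant at its lowest located minimum, by 0.8 kcal/mol, which counts as about the same. Finally, going from the gas phase to the SMD (solvation model based on density) continuum model of toluene at B3LYP-D3(BJ)/def2-SVP, in electronic energy, moves the barrier, counted from the reactant at its lowest located minimum, by 0.3 kcal/mol, which counts as about the same.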